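`CCC(=O)[N-:5][N+:4](C)=[CH2:1].CO[C:3]#[CH:7]>>CCC(=O)[N:5]1[N:4](C)[CH2:1][C:3](OC)=[CH:7]1`

`CCC(=O)[N-:5][N+:4](C)=[CH2:1].C[C:3]#[CH:7]>>CCC(=O)[N:5]1[N:4](C)[CH2:1][C:3](C)=[CH:7]1`

Each of the two reactions drawn here, read from left to right, is a 1,3-dipolar cycloaddition of an azomethine imine to an alkyne.

One group separates the two drawings: the methoxy member has a methoxy group on C3 of the alkyne, and the methyl member has a methyl group on that atom. The alkyne is terminal in both members: C3 is triple-bonded to C7, and C7 carries a hydrogen. The other molecule is the same azomethine imine in both members. Its C1 is a methylene end, double-bonded to N4. N4 carries a methyl group and the positive formal charge, and it is joined to N5, which carries the negative formal charge and a propanoyl group. Two new bonds form, C1-C3 and N5-C7. No bond is drawn as breaking: C1-N4 drops to a single bond, and C3-C7 drops to a double bond. The changed group stands directly on C3, an atom that gains a bond. Each product holds a five-membered ring with two neighbouring nitrogens. In that ring C3-C7 is the double bond, C1 is a methylene, N4 keeps its methyl group and N5 keeps the propanoyl group.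

A barrier means, for both members, the height above the separated molecules; no lower barrier is named where the two lie within 1.0 kcal/mol; all barriers here come from one level, B3LYP-D3(BJ)/def2-SVP, in the gas phase; the geometries come from B3LYP-D3(BJ)/def2-SVP for both kinds of energy, the harmonic frequencies from the same level; zero-point-corrected means that the zero-point energy of the harmonic vibrations is added to the electronic energy.

The barriers in electronic energy are 8.8 kcal/mol for the methoxy member and 10.4 kcal/mol for the methyl member; between the two lies a gap of 1.6 kcal/mol, the methoxy member being the lower.

In the zero-point-corrected energy the calculation gives 9.7 kcal/mol for the methoxy member and 11.6 kcal/mol for the methyl member: the methoxy member has the lower barrier, by 1.9 kcal/mol.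

The change from electronic energy to the zero-point-corrected energy moves the methoxy member's barrier by +0.9 kcal/mol and the methyl member's by +1.2 kcal/mol: the gap (the methyl member's barrier less the methoxy member's) goes from +1.6 kcal/mol to +1.9 kcal/mol and so moves by 0.3 kcal/mol.

Among 99 counted pairs that 121 reactions of the class form, the same change of the kind of energy moves a barrier by 1.0 kcal/mol in the median and a pair's gap by 0.2 kcal/mol, sizes without sign; eight of ten gaps move by 0.3 kcal/mol or less; where the gap is called in electronic energy, in 71 pairs, the order holds in the zero-point-corrected energy in 70, turns in none and is too close to call in 1; the count takes in this pair too.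

Where a further pair of the class comes in, the gap in the zero-point-corrected energy is usually found within 0.3 kcal/mol of the gap in electronic energy; a barrier by itself moves by 1.0 kcal/mol in the median, at least twice as far as a gap (0.2 kcal/mol); what is counted is what the change of the kind of energy does to a pair's gap, not the error of the harmonic treatment.

For this pair the gap's move is 0.3 kcal/mol: within the 0.3 kcal/mol that covers eight cases of ten; the pair's order holds: the methoxy member has the lower barrier in electronic energy and in the zero-point-corrected energy.

How often such an estimate holds was counted on some computed cases of the class; for further cases it may hold less often.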